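`N#CC[N:4]=[N+:8]=[N-:3].CC[C:1]#[C:5]C`

Notes to self on what "the barrier" means for this cycloaddition. Bonds first: N4-C1 forms and N3-C5 forms, and that is all the making there is. Nothing is marked as breaking. The azide is `N#CC[N:4]=[N+:8]=[N-:3]`, with N4 carrying the cyanomethyl group and N3 at the open end of the chain, N8 in between. The alkyne is `CC[C:1]#[C:5]C`, with C1 bearing the ethyl group and C5 the methyl group. Joining N4 to C1 and N3 to C5 closes a five-membered ring, and the product is `CC[c:1]1[n:4](CC#N)[n:8][n:3][c:5]1C`.

There is one saddle point. How high does it lie, and how does the answer depend on the kind of energy that gets quoted? Does the standard state matter here?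

Convention before any number: the level is ωB97M-V/def2-TZVP//B3LYP-D3(BJ)/def2-SVP in the gas phase and the energies are given in electronic energy, unless something else is named; a barrier is counted from the complex of the two partners. In that convention the saddle point comes with a 23.2 kcal/mol barrier in electronic energy above the complex of the two partners at ωB97M-V/def2-TZVP//B3LYP-D3(BJ)/def2-SVP in the gas phase.

Now walk up the ladder of energy kinds. Zero-point energy is the vibrational energy that a molecule keeps even in its ground vibrational state, taken from the computed frequencies. For this correction, going from electronic energy to electronic energy with zero-point energy at B3LYP-D3(BJ)/def2-SVP in the gas phase moves the barrier, counted from the complex of the two partners, by 0.1 kcal/mol, which counts as about the same. Thermal terms come next, and going from electronic energy to enthalpy at B3LYP-D3(BJ)/def2-SVP in the gas phase moves the barrier, counted from the complex of the two partners, by 1.0 kcal/mol, which counts as about the same; the number to quote is then a 22.3 kcal/mol barrier in enthalpy above the complex of the two partners at ωB97M-V/def2-TZVP//B3LYP-D3(BJ)/def2-SVP in the gas phase.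

Free energy is the step to watch in my own write-ups. With every mode treated as harmonic, going from electronic energy to free energy (harmonic, 1 atm) at B3LYP-D3(BJ)/def2-SVP in the gas phase raises the barrier, counted from the complex of the two partners, by 2.5 kcal/mol. That leaves a 25.8 kcal/mol barrier in free energy (harmonic, 1 atm) above the complex of the two partners at ωB97M-V/def2-TZVP//B3LYP-D3(BJ)/def2-SVP in the gas phase.

What happens when the low modes get the other treatment? There, going from electronic energy to free energy (low modes after Grimme, 1 atm) at B3LYP-D3(BJ)/def2-SVP in the gas phase raises the barrier, counted from the complex of the two partners, by 1.4 kcal/mol, and the value to cite is a 24.7 kcal/mol barrier in free energy (low modes after Grimme, 1 atm) above the complex of the two partners at ωB97M-V/def2-TZVP//B3LYP-D3(BJ)/def2-SVP in the gas phase.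

Last rung, the standard state. With the Grimme treatment kept, the calculation has a 24.7 kcal/mol barrier in free energy (low modes after Grimme, 1 M) above the complex of the two partners at ωB97M-V/def2-TZVP//B3LYP-D3(BJ)/def2-SVP in the gas phase. Back on the harmonic treatment, the same saddle point carries a 25.8 kcal/mol barrier in free energy (harmonic, 1 M) above the complex of the two partners at ωB97M-V/def2-TZVP//B3LYP-D3(BJ)/def2-SVP in the gas phase.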